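`C[C:7]1=[CH:1]CC[CH:4]=[CH:8]1.C[C:5]#[C:9]C#N>>C[C:7]1=[CH:8][C@@H:4]2CC[C@H:1]1[C:9](C#N)=[C:5]2C`

`Cl[C:7]1=[CH:1]CC[CH:4]=[CH:8]1.C[C:5]#[C:9]C#N>>C[C:5]1=[C:9](C#N)[C@H:1]2CC[C@@H:4]1[CH:8]=[C:7]2Cl`

The two reactions shown share their class: either one, taken from left to right as drawn, is a Diels-Alder reaction with an alkyne as the dienophile.

The chloro member carries a chlorine atom on C7 where the methyl member carries a methyl group, and that is the single change between the two. On the left-hand side of each member stand two molecules. One is a ring of six carbons with the double bonds C1-C7 and C8-C4, the single bond C7-C8, and two methylene carbons linking C1 to C4. The other is a chain with the triple bond C9-C5, a cyano group on C9 and a methyl group on C5. On the right-hand side stands one molecule, in which C1 and C4 are joined by three bridges of two carbons each: C7 and C8, C9 and C5, and the two methylene carbons. Two bonds form, C1-C9 and C4-C5. None of the left-hand bonds is gone altogether: C1-C7 drops to a single bond, C8-C4 drops to a single bond, C9-C5 drops to a double bond, and C7-C8 rises to a double bond. The changed group stands on C7 on both sides. C7 is itself an atom whose bonds change, and it is next to C1, an end of C1-C9. C4, an end of C4-C5, is further off, with C8 between it and C7.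

The four numbers rest on the structures optimised in the gas phase; the reaction energies compared are electronic ones, from the single level B3LYP-D3(BJ)/def2-SVP; one definition serves both members: right-hand side less left-hand side, taken between the separate, relaxed molecules of the two sides; a difference of 1.0 kcal/mol or less is too close to call; above that, the lower reaction energy is the more negative or less positive one. The methyl member's reaction energy in the gas phase amounts to -52.6 kcal/mol, the chloro member's to -51.2 kcal/mol; the methyl member's reaction energy is the lower of the two, by 1.4 kcal/mol. For the reaction energy in a conductor-like polarizable continuum model of toluene the calculation returns -52.3 kcal/mol for the methyl member and -50.9 kcal/mol for the chloro member; the two differ by 1.4 kcal/mol, with the methyl member the lower. The difference, the chloro member's reaction energy less the methyl member's, is itself a reaction energy: that of a formal exchange, the chloro member's reaction run forwards and the methyl member's run backwards. Putting the conductor-like model of toluene in place of the gas phase shifts the methyl member's reaction energy by +0.3 kcal/mol and the chloro member's by +0.3 kcal/mol; the difference is +1.4 kcal/mol both times: unchanged to the tenth. The count for this class covers 112 pairs built from 157 reactions: a reaction energy shifts by 0.5 kcal/mol in the median, a difference by 0.2 kcal/mol (sizes only); eight in ten differences change by 0.4 kcal/mol at most; of 92 pairs with a lower member in the gas phase, that member is still the lower in the conductor-like model of toluene in 87, the other one in none, and the call is too close in 5; this pair is one of the pairs counted for the class. For a pair of the class that was not counted, the difference in the conductor-like model of toluene can be put equal to the one in the gas phase, a rule that is off by 0.4 kcal/mol or less eight times out of ten; of the 92 ranked pairs the ranking survives in 87; a difference changes by 0.2 kcal/mol in the median, a reaction energy on its own shifts by 0.5 kcal/mol: at least twice as much; the counts compare one setting with the other and give no verdict on the continuum model. The rule holds exactly here: the difference is the same to the tenth at both settings; in the gas phase as in the conductor-like model of toluene, the lower reaction energy belongs to the methyl member.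

How often such an estimate holds was counted on some computed cases of the class; for further cases it may hold less often.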